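`c1coc([C:6](=[O:7])[SiH3:1])n1>>c1coc([C:6][O:7][SiH3:1])n1`

`COc1ccc([C:6](=[O:7])[SiH3:1])cc1>>COc1ccc([C:6][O:7][SiH3:1])cc1`

As drawn, from left to right, either reaction is a 1,2-shift of silicon from carbon to oxygen in an acylsilane.

The single change between the two structures is the group on C6. The oxazol-2-yl member carries a five-membered oxazole ring there, attached through the ring carbon that stands between the ring oxygen and the ring nitrogen. The 4-methoxyphenyl member carries a benzene ring there, with a methoxy group on the ring position opposite C6. Apart from that group, the two starting molecules are drawn alike: C6 is a carbonyl carbon, double-bonded to O7 and single-bonded to the silyl group through Si1. In both reactions Si1-O7 forms, Si1-C6 breaks, and C6-O7 drops to a single bond. The changed group is bonded directly to C6, an atom that gives up a bond in the shift, and it stays attached there from start to end. No bond of either ring forms or breaks. Each product is a carbene: C6 now has two bonds, one to its ring and one to O7, and O7 carries the silyl group.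

No lower barrier is named where the two lie within 1.0 kcal/mol; a barrier means, for both members, the height above the reactant at its lowest located minimum; the level B3LYP-D3(BJ)/def2-SVP and the gas phase hold for every barrier here; one set of geometries, from B3LYP-D3(BJ)/def2-SVP, serves both kinds of energy, and the harmonic frequencies come from there too; zero-point-corrected means that the zero-point energy of the harmonic vibrations is added to the electronic energy.

The oxazol-2-yl member comes to a barrier of 39.4 kcal/mol in electronic energy, the 4-methoxyphenyl member to one of 33.9 kcal/mol; between the two lies a gap of 5.5 kcal/mol, the 4-methoxyphenyl member being the lower.

For the oxazol-2-yl member the barrier in the zero-point-corrected energy is 38.8 kcal/mol, for the 4-methoxyphenyl member it is 33.6 kcal/mol; the gap is 5.2 kcal/mol, and the lower barrier is the 4-methoxyphenyl member's.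

With the change of the kind of energy the oxazol-2-yl member's barrier moves by -0.6 kcal/mol and the 4-methoxyphenyl member's by -0.3 kcal/mol; the gap between the two, counted as the 4-methoxyphenyl member's barrier less the oxazol-2-yl member's, changes from -5.5 kcal/mol to -5.2 kcal/mol, by 0.3 kcal/mol.

With 98 pairs of 80 reactions of this class counted, barriers move by 1.0 kcal/mol in the median, gaps by 0.1 kcal/mol, each taken without its sign; in eight of ten pairs the gap moves by 0.2 kcal/mol at most; the order that is called in electronic energy, in 60 pairs, stands in the zero-point-corrected energy in 59, is turned round in none and is too close to call in 1; the count holds this pair too.

As for a further pair of this class, the gap in electronic energy carries over to the zero-point-corrected energy as it is, within 0.2 kcal/mol in eight cases of ten; a single barrier is another matter: its median move, 1.0 kcal/mol, is at least twice the gap's, 0.1 kcal/mol; how true the harmonic treatment is lies outside these numbers.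

Here the gap moves by 0.3 kcal/mol and so lies beyond the 0.2 kcal/mol that eight of ten keep; the pair's order holds: the 4-methoxyphenyl member has the lower barrier in electronic energy and in the zero-point-corrected energy.

How often such an estimate holds was counted on some computed cases of the class; for further cases it may hold less often.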